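What sits on the reacting atoms? The step as drawn is `CCC(=O)[C:6]#[N+:9][S-:4].C1COC([C:8]#[N:5])O1>>CCC(=O)[c:6]1[n:9][s:4][c:8](C2OCCO2)[n:5]1`. In the first molecule C6 carries a carbonyl group with an ethyl chain and is triple-bonded to N9, which bears the formal plus charge; S4, bonded to N9, bears the formal minus charge. In the second molecule C8 is the cyano carbon, triple-bonded to N5 and attached to the ring carbon that stands between two ring oxygens. Two bonds form: C6-N5 and S4-C8. The step drawn here, read from left to right, is a 1,3-dipolar cycloaddition of a nitrile sulfide to a cyano group.

A sceptic asks how high the barrier is, and then asks what that question means. One saddle point can carry several numbers. Which kind of energy is being quoted, and from which zero is it counted? The convention has to be fixed before any number can be trusted: energies are given in electronic energy at ωB97M-V/def2-TZVP//B3LYP-D3(BJ)/def2-SVP in the gas phase and a barrier is counted from the separated molecules, unless something else is named. On that convention the calculation finds a 4.8 kcal/mol barrier in electronic energy above the separated molecules at ωB97M-V/def2-TZVP//B3LYP-D3(BJ)/def2-SVP in the gas phase.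

Does that number survive a change in the kind of energy? With zero-point energy, the saddle point has a 5.9 kcal/mol barrier in electronic energy with zero-point energy above the separated molecules at ωB97M-V/def2-TZVP//B3LYP-D3(BJ)/def2-SVP in the gas phase. Enthalpy is the next kind to check, and it brings a 5.5 kcal/mol barrier in enthalpy above the separated molecules at ωB97M-V/def2-TZVP//B3LYP-D3(BJ)/def2-SVP in the gas phase. Free energy needs a closer look, and the harmonic treatment yields a 19.0 kcal/mol barrier in free energy (harmonic, 1 atm) above the separated molecules at ωB97M-V/def2-TZVP//B3LYP-D3(BJ)/def2-SVP in the gas phase. What happens when the low modes are handled differently? Their treatment after Grimme gives a 19.8 kcal/mol barrier in free energy (low modes after Grimme, 1 atm) above the separated molecules at ωB97M-V/def2-TZVP//B3LYP-D3(BJ)/def2-SVP in the gas phase.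

One more choice remains. For a dissolved species the standard state is the reference concentration, a fixed amount of substance per unit volume, at which its free energy is stated. With that reference, the harmonic treatment gives a 17.1 kcal/mol barrier in free energy (harmonic, 1 M) above the separated molecules at ωB97M-V/def2-TZVP//B3LYP-D3(BJ)/def2-SVP in the gas phase. The treatment after Grimme then gives a 17.9 kcal/mol barrier in free energy (low modes after Grimme, 1 M) above the separated molecules at ωB97M-V/def2-TZVP//B3LYP-D3(BJ)/def2-SVP in the gas phase.

Is the separated pair the right zero? The two partners also form a complex, and this minimum at the reactant end of the path is a starting point of its own. Counted from it, the calculation has a 12.9 kcal/mol barrier in electronic energy above the complex of the two partners at ωB97M-V/def2-TZVP//B3LYP-D3(BJ)/def2-SVP in the gas phase. In free energy with the low modes after Grimme, the same complex gives a 15.1 kcal/mol barrier in free energy (low modes after Grimme, 1 atm) above the complex of the two partners at ωB97M-V/def2-TZVP//B3LYP-D3(BJ)/def2-SVP in the gas phase.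

How far apart do the two zeros lie at the level of the geometries? There, counted from the complex of the two partners the barrier in electronic energy at B3LYP-D3(BJ)/def2-SVP in the gas phase is 9.5 kcal/mol higher than counted from the separated molecules. The depth of the complex is no sharp number here: in a double-zeta basis close partners borrow each other's basis functions, and that lowers both the complex and the transition state by a few kcal/mol against the separated molecules.

Where does the step lead? The step has a -52.7 kcal/mol reaction energy in electronic energy between the minima at the two ends of the path at ωB97M-V/def2-TZVP//B3LYP-D3(BJ)/def2-SVP in the gas phase. The path has a -44.2 kcal/mol reaction energy in electronic energy between the minima at the two ends of the path at B3LYP-D3(BJ)/def2-SVP in the gas phase.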